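Look with me at this step: `N#CC[N:9]=[N+:8]=[N-:2].C[C:3]#[C:1]c1ccco1>>C[c:3]1[n:9](CC#N)[n:8][n:2][c:1]1-c1ccco1`. The forecaster reasoned that the cyanomethyl group on N9 should withdraw electrons, and so mistook N2 for the more nucleophilic end of the azide and N9 for the more electrophilic one; in an azide the substituted nitrogen, here N9, is the nucleophilic end and the terminal nitrogen the electrophilic one.

As drawn, from left to right, this step is a 1,3-dipolar cycloaddition of an azide to an alkyne. Partner A is `N#CC[N:9]=[N+:8]=[N-:2]`, which bears N2, N8 and N9, and partner B is `C[C:3]#[C:1]c1ccco1`, which bears C1 and C3. Now read the drawing for yourself. N9 carries the cyanomethyl group, C1 carries the furan ring and C3 carries the methyl group. What has to happen? The new bonds are N9-C3 and N2-C1. The product holds a five-membered ring.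

What about partner B? The furan ring on C1 was thought to push electron density into the triple bond, and the methyl group on C3 should act as a weak donor. The forecaster argued that joining N2 to C1 would run against the natural polarity. The forecaster thought the contact of N9 with the methyl-bearing C3 would be the easier one. It concluded that N9-C3 would be the shorter forming bond at the transition state and that N2-C1 would be the longer. Neither partner should be strongly polarized, so the difference between the two lengths should stay modest.

How high is the climb? The forecaster reasoned that this internal alkyne would react slowly. It expected an added cost from lost conjugation of the furan ring and from contact with the cyanomethyl group. And the look of the transition state? The forecaster pictured a central one, with the pi bonds already reorganizing.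

Now open the calculation. The path runs in one stage, through a saddle point with a single imaginary frequency of 372i cm-1. What does that mode do to the two contacts? N9-C3 makes up 40% of the stretching of the two forming bonds in the imaginary mode, and N2-C1 makes up 60% of the stretching of the two forming bonds in the imaginary mode.

Start with the bond at N9. The optimised structure has N9-C3 at 2.24 Å at the transition state. The forecast of 2.15 Å for N9-C3 came out 0.09 Å too short, which counts as a hit. And what of the bond at C1? Your next length is N2-C1 at 2.21 Å, and the forecast of 2.28 Å for N2-C1 came out 0.07 Å too long, which counts as a hit. For scale, the path ends with N9-C3 at 1.37 Å at the product end of the path and N2-C1 at 1.37 Å.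

How far have the bonds come? Before you answer, one convention: charges are IAO charges and bond orders are Wiberg bond orders in the IAO basis, at B3LYP-D3(BJ)/def2-SVP. The saddle point shows an N9-C3 bond order of 0.24 at the transition state and an N2-C1 bond order of 0.28. N9-C3 has covered 20% of the way to its product bond order, and N2-C1 has covered 22% of the way to its product bond order. The two forming bonds have made 21% of their change in bond order on average. You can also read a synchronicity of 0.96 at the transition state from the calculation. N2-C1 and N9-C3 are about equally far along at the transition state. So what does this transition state look like? The blind forecast that the transition state would be central does not hold: this is an early transition state.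

Now for the energies. From here on, unless the sentence names something else, read every energy as free energy (harmonic, 1 M) at ωB97X-D/def2-TZVP on geometries from B3LYP-D3(BJ)/def2-SVP in the gas phase and every barrier as measured from the complex of the two partners. Which pair of frontier orbitals lies closer? The gap from the HOMO of partner B to the LUMO of partner A at B3LYP-D3(BJ)/def2-SVP, 4.3 eV, is smaller than the gap from the HOMO of partner A to the LUMO of partner B at B3LYP-D3(BJ)/def2-SVP, 7.3 eV. What does the whole step release? The calculation assigns it a reaction energy of -61.3 kcal/mol between the minima at the two ends of the path, in free energy (harmonic, 1 M) at ωB97X-D/def2-TZVP//B3LYP-D3(BJ)/def2-SVP in the gas phase.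

What does it cost to distort each partner? The electronic distortion energy of partner B at B3LYP-D3(BJ)/def2-SVP in the gas phase, 9.8 kcal/mol, is smaller than that of partner A, 17.4 kcal/mol. And how does the bookkeeping close? The 17.4 kcal/mol of electronic energy to distort partner A, the 9.8 kcal/mol of electronic energy to distort partner B and the electronic interaction energy of -13.9 kcal/mol between them add up to the barrier of 13.3 kcal/mol in electronic energy above the separated molecules at B3LYP-D3(BJ)/def2-SVP in the gas phase.

One question remains, the climb from the complex. The step has a barrier that comes to 27.6 kcal/mol above the complex of the two partners, in free energy (harmonic, 1 M) at ωB97X-D/def2-TZVP//B3LYP-D3(BJ)/def2-SVP in the gas phase. The blind forecast of 26.5 kcal/mol for the barrier in free energy (harmonic, 1 M) above the complex of the two partners at ωB97X-D/def2-TZVP//B3LYP-D3(BJ)/def2-SVP in the gas phase came out 1.1 kcal/mol too low, which counts as a hit.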